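`CO/[CH:3]=[CH:2]\[CH:5]=[CH2:8].N#C[CH:1]=[CH2:4]`

The forecaster's first thought on seeing the two structures was that they should join in one go, with both new bonds partly made at the saddle point. Look at what is drawn: a chain of four carbons, C3, C2, C5 and C8, with a methoxy group on C3, and a two-carbon alkene, C1 and C4, with a cyano group on C1. In the product these six carbons make up a ring. C8-C1 forms and C3-C4 forms. To fix the names, partner A is `[CH2:8]=[CH:5]/[CH:2]=[CH:3]\OC`, which bears C2, C3, C5 and C8, and partner B is `[CH2:4]=[CH:1]C#N`, which bears C1 and C4.

How did the reasoning go on from there? The forecaster reasoned that the methoxy group should make C8 the most nucleophilic end of the chain. It reasoned that the cyano group should make C4 the most electrophilic carbon of the alkene. The pairing asked about joins C8 to C1 and C3 to C4. The forecaster judged this pairing to be the less natural one. Whichever new bond ran ahead, it thought that one of the two charges so created would lack a stabilising group. The forecaster concluded that these two pulls should roughly cancel, and it expected the two distances to differ only a little. It expected C3-C4 to be the shorter one, because it thought that a bond to a cyano-bearing carbon would usually trail. For the barrier, the forecaster argued that the mismatched pairing should add a penalty. It thought that the methoxy group on the inner side of the reactive shape would add another. The barrier was therefore expected to lie above that of a typical activated case. The saddle point was expected to lie centrally between the two sides.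

Now to the optimised structure. What do you find at the saddle point? The reacting atoms form a ring of six atoms in an endo arrangement, and the path has a single stage. The vibrational analysis has a single imaginary frequency of 523i cm-1. Take the bond at the cyano-bearing carbon: the geometry shows C8-C1 at 2.33 Å at the transition state. The forecast of 2.31 Å for C8-C1 is 0.02 Å shorter than the calculated value and counts as a hit. And the bond at the methoxy-bearing carbon? It stands as C3-C4 at 2.15 Å. For this second distance, the forecast of 2.19 Å for C3-C4 is 0.04 Å longer than the calculated value and counts as a hit.

How high is the climb? You need a convention before any energy means something: unless something else is named, an energy here is a free energy (harmonic, 1 M) at PBE0-D3(BJ)/def2-TZVP on geometries from B3LYP-D3(BJ)/def2-SVP in the gas phase, and a barrier is counted from the separated molecules. The calculation gives a barrier of 30.8 kcal/mol in free energy (harmonic, 1 M) above the separated molecules at PBE0-D3(BJ)/def2-TZVP//B3LYP-D3(BJ)/def2-SVP in the gas phase. On the height, then: the blind forecast of 30.0 kcal/mol for the barrier in free energy (harmonic, 1 M) above the separated molecules at PBE0-D3(BJ)/def2-TZVP//B3LYP-D3(BJ)/def2-SVP in the gas phase lies 0.8 kcal/mol under the calculated value and counts as a hit. Beyond the saddle point, the ring is reached with a reaction energy of -29.4 kcal/mol in free energy (harmonic, 1 M) between the separate, relaxed molecules of the two sides at PBE0-D3(BJ)/def2-TZVP//B3LYP-D3(BJ)/def2-SVP in the gas phase.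

One question is left: where along the way does the saddle point sit? Another convention comes in here: charges are IAO charges and bond orders are Wiberg bond orders in the IAO basis, at B3LYP-D3(BJ)/def2-SVP. Bond by bond, C8-C1 stands at 33% of its change in bond order at the transition state, and C3-C4 stands at 41% of its change in bond order. As a single figure for the pair, on average the two forming bonds stand at 37% of their change in bond order. As to the place of the saddle point, the blind forecast that the transition state would be central does not hold: the transition state is early.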